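What could be seen before any energy existed, and what could not? The drawn reaction was there: `C1[CH:2]=[CH:3][CH:8]=[CH:5]1.O=[N+]([O-])[CH:9]=[CH2:7]>>O=[N+]([O-])[C@H:9]1[C@@H:5]2C[C@@H:2]([CH:3]=[CH:8]2)[CH2:7]1`. The names were there too: partner A is `[CH:3]1=[CH:2]C[CH:5]=[CH:8]1`, which bears C2, C3, C5 and C8, and partner B is `[CH2:7]=[CH:9][N+](=O)[O-]`, which bears C7 and C9. Partner A is a five-membered ring with two double bonds, partner B a two-carbon alkene with a nitro group on C9 and nothing but hydrogens on C7. The bonds that change were given as well. C2-C7 forms and C5-C9 forms. C2-C3 drops to a single bond, as do C8-C5 and C7-C9. C3-C8 rises to a double bond. The reacting atoms close a ring of six at the saddle point, in the endo arrangement. What stayed hidden was every number: the climb, the two distances, the place of the saddle point on the way.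

From the structures alone the forecaster reasoned that the nitro group on C9 would pull electron density out of the alkene. It thought that this should make the alkene a ready acceptor for the diene, so the climb was expected to be a low one. The forecaster argued that the rigid ring should present its two end carbons at a distance suited to bonding, and that this should keep the cost down as well. On the two new bonds, the forecaster reasoned that C7 would carry the greater share of the acceptor orbital and would be the open end of the alkene. The contact from C2 to C7 was therefore expected to be the tighter of the two. The forecaster thought that C9 would be stabilised by its substituent, so the contact from C5 to C9 was expected to stay much more stretched. A reaction that releases much heat over a low climb should, the forecaster concluded, have a saddle point close to the starting molecules, and it committed to an early one.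

What has to be known before anything else? The geometry of the saddle point, one distance at a time. The optimised structure has a C2-C7 distance of 2.09 Å at the transition state. On that contact, the forecast of 2.14 Å for C2-C7 came out 0.05 Å too long, which counts as a hit. What of the carbon that bears the nitro group? There the same structure shows a C5-C9 distance of 2.41 Å. The forecast of 2.60 Å for C5-C9 came out 0.19 Å too long. For scale, the finished ring has a C2-C7 distance of 1.57 Å at the product end of the path and a C5-C9 distance of 1.57 Å.

A distance alone does not tell how much bond there is, and a second measure is needed; by bond order is meant the Wiberg bond order in the IAO basis, by charge the IAO charge, at B3LYP-D3(BJ)/def2-SVP. By that measure, C2-C7 has made 45% of its change in bond order at the transition state, and C5-C9 has made 27% of its change in bond order. How evenly do all six changes share the work? The analysis assigns a synchronicity of 0.74 at the transition state. And how far has the pair of new bonds come as a whole? Here the two forming bonds have made 36% of their change in bond order on average at the transition state. As to where the saddle point lies, the blind forecast that the transition state would be early holds: the saddle point is early.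

How high is the climb, and counted from where? The convention has to be fixed before the answer means anything: barriers are counted from the separated molecules; unless something else is named they are given in enthalpy, in the gas phase, at ωB97M-V/def2-TZVP//B3LYP-D3(BJ)/def2-SVP. A sceptic also asks what the climb is made of, and the calculation splits it: the 15.1 kcal/mol of electronic energy to distort partner A, the 9.8 kcal/mol of electronic energy to distort partner B and the electronic interaction energy of -20.8 kcal/mol between them add up to the barrier of 4.1 kcal/mol in electronic energy above the separated molecules at B3LYP-D3(BJ)/def2-SVP in the gas phase. Does a surrounding medium change it? In the polar case, going from the gas phase to the SMD (solvation model based on density) continuum model of acetonitrile at B3LYP-D3(BJ)/def2-SVP, in electronic energy, moves the barrier, counted from the separated molecules, by 0.3 kcal/mol, which counts as about the same. What lies at the far end of the path? The product side comes with a -29.8 kcal/mol reaction energy in enthalpy between the separate, relaxed molecules of the two sides at ωB97M-V/def2-TZVP//B3LYP-D3(BJ)/def2-SVP in the gas phase. Does the height depend on the method chosen? Across the methods, on the geometries optimised at B3LYP-D3(BJ)/def2-SVP, the saddle point's and those of the minima on both sides, the barrier in enthalpy above the separated molecules in the gas phase comes to 5.4 kcal/mol at B3LYP-D3(BJ)/def2-SVP, 4.6 kcal/mol at B3LYP-D3(BJ)/6-31G(d), 5.9 kcal/mol at PBE0-D3(BJ)/def2-TZVP, 13.0 kcal/mol at ωB97X-D/def2-TZVP and 11.3 kcal/mol at ωB97M-V/def2-TZVP. The last of these values is the one that was asked for: the blind forecast of 11.5 kcal/mol for the barrier in enthalpy above the separated molecules at ωB97M-V/def2-TZVP//B3LYP-D3(BJ)/def2-SVP in the gas phase came out 0.2 kcal/mol too high, which counts as a hit.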